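`C1CC1/[CH:6]=[S+:8]/[O-:5].C[C:4]#[C:1]Br`

A hydrogen and a cyclopropyl group sit on C6, a methyl group sits on C4 and a bromine atom sits on C1 in the step `C1CC1/[CH:6]=[S+:8]/[O-:5].C[C:4]#[C:1]Br>>C[C:4]1=[C:1](Br)[O:5][S:8][C@H:6]1C1CC1`. As drawn, from left to right, this step is a 1,3-dipolar cycloaddition of a sulfine (a thiocarbonyl oxide) to an alkyne.

The sulfine `[O-:5]/[S+:8]=[CH:6]/C1CC1` is a chain of three atoms, C6, S8 and O5: C6 is doubly bonded to S8, and S8 carries a formal positive charge and a single bond to O5, which carries a formal negative charge. The cyclopropyl group is attached to C6 through one of its three carbons, and its own bonds stay as drawn. The partner `C[C:4]#[C:1]Br` is an alkyne with two different ends: the triple bond C4-C1 has the methyl group at one end and the bromine atom at the other, and neither end bears a hydrogen. The carbon end of the sulfine, C6, joins the methyl-bearing C4, and the oxygen end, O5, joins the bromine-bearing C1. Two bonds form, C6-C4 and O5-C1. C6-S8 drops to a single bond, and C4-C1 drops to a double bond. At the saddle point the reacting atoms form a ring of five atoms.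

The product `C[C:4]1=[C:1](Br)[O:5][S:8][C@H:6]1C1CC1` holds a new five-membered ring and carries no formal charges: C1 bears the bromine atom and O5, C4 bears the methyl group and C6, S8 stands between O5 and C6, and C6, with its hydrogen and cyclopropyl group, is a stereocentre drawn with one defined configuration.

Both barriers are electronic energies in the gas phase, counted from the separated molecules, on geometries from B3LYP-D3(BJ)/def2-SVP. This step's barrier is 23.8 kcal/mol at B3LYP/def2-SVP and 14.5 kcal/mol at B3LYP-D3(BJ)/def2-SVP: it moves by -9.3 kcal/mol. That move has a median of -8.9 kcal/mol in its class (511 steps computed alike) and runs from -10.6 kcal/mol to -6.8 kcal/mol in eight of ten: this step lies inside that span. For a next step of this class computed alike: add the class's median to the barrier at B3LYP/def2-SVP and allow for 2.1 kcal/mol: so near the sum came to the barrier at B3LYP-D3(BJ)/def2-SVP in eight of ten or more of these steps. On this step itself 23.8 kcal/mol with the median added gives 14.9 kcal/mol, 0.4 kcal/mol from the 14.5 kcal/mol at B3LYP-D3(BJ)/def2-SVP: within that allowance. Oxidised sulfur needs a larger basis than def2-SVP. This step's barrier is better taken from ωB97M-V/def2-TZVP, which on the same geometries gives 24.3 kcal/mol.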